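How high is the barrier when the benzene ring of this molecule turns past the pyrimidinone ring?

`[O:9]([c:6]1cc(c[c:4]([CH3:7])[c:2]1-[c:1]1[n:5]c(c(N(CCC)CCC)c(=O)[n:8]1[CH3:3])C)C)C`

The moving bond is C2-C1, which joins the benzene ring at C2 to the pyrimidinone ring at C1. Start and end are drawn alike, with every bond intact. What happens here is a biaryl-type turn through the plane. Around C2-C1, C6 bears a methoxy group, C4 bears a methyl group, N5 is bare and N8 bears a methyl group. In the flat form C4 lines up with N5, and C6 with N8.

The forecaster read this as a biaryl with its ortho positions filled at every place but N5, and took the methyl on N8 to be held rigidly, buttressed by the neighbouring carbonyl. The forecaster reasoned that overlap across the bond was too weak to compete with that methyl pressing against both ortho groups, and pictured a start just short of perpendicular, a little uneven as the methoxy oxygen avoided the lone pair on N5. This passage looked like the cheaper of the available ones, with the methyl on C4 sliding past bare N5 at little cost beyond a contact with the lone pair. The main clash was placed where the methoxy oxygen on C6 met the methyl on N8, with the methoxy's own methyl turned away towards the ring hydrogen. Relief was thought to come from splaying the exocyclic bonds, bending the rings and twisting a little, leaving the transition state not fully flat. Those contacts together suggested a barrier under that of a biaryl filled at every ortho position but well above that of a biaryl with fewer filled.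

Now to what the calculation found, geometry first and energy after. Behind both energies and geometries stands OrbMol v2, a neural network potential. The twist of one ring against the other is about 70° in the form it leaves, 18° in the transition structure and about 70° in the form it reaches. The torsion C4-C2-C1-N8 is 160° at the transition state. In the form it leaves C2-C1 is 1.49 Å, at the saddle point 1.52 Å, in the form it reaches 1.49 Å. The angle C6-C2-C1 is 119° in the form it leaves, 127° in the transition state and 119° in the form it reaches. At the saddle point, where C4 meets N5, H7···N5 is down to 2.39 Å. Where C6 passes N8, O9···H3 closes to 2.24 Å at the saddle point. Now the energy. Numbers mean gas-phase electronic energy, measured from the starting form. The passage costs a barrier of 28.4 kcal/mol. The path was followed from one initial conformer. The end lies at 0.0 kcal/mol against the start, which counts as level. The potential approximates ωB97M-V in def2-TZVPD. Verdicts on the forecast come next. The guess of 18.0 kcal/mol for the barrier came out 10.4 kcal/mol too low. The forecast of 83° for the twist at the start was about 13° too wide. A limit to keep in these notes. Only this passage was computed, not the one that brings C4 past N8.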